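Let us walk through this one slowly, and you keep your eyes on the nitrogen. Stand at the reactant end, where every bond is still as drawn: `C=[C:4]=[CH:5][C:3](N)(N)[N:1](C)C`. Look at C3. It carries two amino groups, the dimethylamino nitrogen N1, and the carbon C5. C5 in turn is doubly bonded to C4, the middle carbon of an allene unit whose other end is a methylene group. Now look at the product, `C=[C:4]([CH:5]=[C:3](N)N)[N:1](C)C`. Where is the dimethylamino group now? On C4. So N1-C4 forms and N1-C3 breaks. In the drawn structures C4-C5 drops to a single bond and C3-C5 rises to a double bond. The outer methylene double bond stays where it was.

Count the atoms that take part: N1, C3, C5 and C4. They are the reacting atoms, and at the transition state they form a ring of four atoms.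

That leaves you with three questions. How high is the climb? Where on the path does the transition state lie? And do the two bonds to nitrogen change together or one after the other?

Two conventions, and then we set off. For everything said about bonding, by bond order is meant the Wiberg bond order in the IAO basis. For the energies, barriers are counted from the minimum at the reactant end of the path; unless something else is named they are given in electronic energy, in the gas phase, at B3LYP-D3(BJ)/def2-SVP.

Now to the start of the stretch, with your eye on the two distances from N1, the one to C4 across the ring and the one to C3. In the calculation, 1% into the stretch of the path in which the bonds change, the electronic energy at B3LYP-D3(BJ)/def2-SVP in the gas phase stands at 13.6 kcal/mol above the minimum at the reactant end of the path; N1-C4 is 2.33 Å long (bond order 0.05), N1-C3 is 1.51 Å long (0.89).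

What comes next on the way? The top. Where is it? The computed path says that the transition state lies at 30% of the stretch of the path in which the bonds change. How high is it? The path's own level yields a barrier of 31.0 kcal/mol in electronic energy above the minimum at the reactant end of the path at B3LYP-D3(BJ)/def2-SVP in the gas phase. A second energy on the same geometries comes out as a barrier of 33.6 kcal/mol in electronic energy above the minimum at the reactant end of the path at ωB97M-V/def2-TZVP//B3LYP-D3(BJ)/def2-SVP in the gas phase.

Beyond the top, keep watching the same two bonds, and ask about their sequence. Does the nitrogen let go of one carbon as it takes hold of the other? As for the sequence, along the path N1-C3 lags behind N1-C4. You can pin that down bond by bond. For the new bond, N1-C4 is half changed at 31% of the stretch of the path in which the bonds change. For the old one, N1-C3 is half changed at 53% of that stretch.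

Is there any stop on the way, any second hump? The answer from the calculation is that the path runs in one stage.

Finally, go to the product end of the stretch and look once more at N1 and its two carbon neighbours. There, 99% into the stretch of the path in which the bonds change, the electronic energy at B3LYP-D3(BJ)/def2-SVP in the gas phase stands at 0.0 kcal/mol above the minimum at the reactant end of the path; N1-C4 is 1.45 Å long (bond order 0.98), N1-C3 is 2.42 Å long (0.04).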